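`C/[C:3]([CH:1]=O)=[C:6](/C)N`

Two bonds have to change hands here: C1-H1 breaks and C6-H1 forms. In `C/[C:3]([CH:1]=O)=[C:6](/C)N` the hydrogen H1 belongs to the aldehyde carbon C1; in `C[C:3](=[C:1]=O)[CH:6](C)N` it sits on C6, the carbon that bears the amino group and a methyl group. Between the two drawings C3-C1 rises to a double bond and C6-C3 drops to a single bond. The reacting atoms C1, H1, C6 and C3 form a ring of four atoms at the saddle point.

The one change in the pair is the group on C3. In the methyl member it is a methyl group, in the hydroxy member, `C/[C:6](N)=[C:3](/O)[CH:1]=O`, a hydroxy group. C3 itself is bonded to H1 in neither drawing. It is the atom in the middle, bonded to C1 on one side and to C6 on the other, so the varied group stands next to both carbons that exchange the hydrogen. What does this swap do to the barrier? What does it do to the charges on C1, H1 and C6 at the saddle point, and to the energy of the product?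

A word on conventions before any energy: energies are given in electronic energy at B3LYP-D3/TZVP in the gas phase, unless something else is named, and a barrier is counted from the reactant as the data set optimised it on its own. The energies are the RGD1 data set's own, at B3LYP-D3/TZVP; the set assigned each saddle point to its reaction with a trained classifier and reports no path followed from any of them at a DFT level; bond orders and charges are ours, at B3LYP-D3(BJ)/def2-SVP on the data set's geometries. For the barrier the calculation gives a plain answer: going from the methyl member to the hydroxy member raises the barrier in electronic energy at B3LYP-D3/TZVP in the gas phase (above the reactant as the data set optimised it on its own) by 8.2 kcal/mol, from 59.9 kcal/mol to 68.1 kcal/mol.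

Now the two saddle points, side by side. For what comes next, bond orders are Wiberg bond orders in the IAO basis and charges are IAO charges, at B3LYP-D3(BJ)/def2-SVP on the data set's geometries. On where each one stands between its reactant and its product, the transition state is central in both members. On the two bonds to H1, the two members are about the same in the mean share of their change in bond order that the two forming and breaking bonds have made and the synchronicity, all at the transition state.

The charges are the next thing to ask about. C1 gives up the hydrogen, and there the calculation finds that the charge on C1 at the transition state of the hydroxy member, 0.24 e, is more negative than that at the transition state of the methyl member, 0.27 e. The hydrogen itself carries 0.00 e on H1 at the transition state of the methyl member and 0.02 e on H1 at the transition state of the hydroxy member. C6 is the carbon that takes H1 up, and the calculation finds that the charge on C6 at the transition state of the hydroxy member, 0.17 e, is more negative than that at the transition state of the methyl member, 0.22 e.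

Then the product side, where the new cumulated carbon-carbon-oxygen unit carries the varied group on C3. According to the calculation, the reaction energy in electronic energy at B3LYP-D3/TZVP in the gas phase (between the molecules of the two sides, each as the data set optimised it on its own) for the hydroxy member, 29.1 kcal/mol, is higher than that for the methyl member, 15.4 kcal/mol.

Which charge on C6 goes with which barrier in these two members? In this pair the lower barrier in electronic energy at B3LYP-D3/TZVP in the gas phase goes with the more positive charge on C6 at the transition state.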